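The forecaster could see the two drawn structures, the list of bonds that change, and the method to be used. It could see no energy, no distance and no geometry of the saddle point.

The starting material is `NC(=O)CN1CC1`, a primary amide whose methylene carbon hangs on the nitrogen of an aziridine. The product is `N[C@@]1(O)CN2C[C@H]21`. With labels the step is `N[C:8](CN1C[CH2:6]1)=[O:1]>>N[C@@:8]1([OH:1])CN2C[C@H:6]21`. C6 is an aziridine ring carbon and H6 is a hydrogen on it. C8 is the amide carbon and O1 its oxygen. C6-H6 breaks. O1-H6 forms. C8-C6 forms, and this closes a four-membered ring that shares an edge with the aziridine. C8-O1 drops to a single bond. The four reacting atoms make up a ring of four at the transition state.

The forecaster reasoned that passing a hydrogen across such a small ring of atoms should suffer from poor overlap and awkward angles. It thought that the hydrogen on the aziridine carbon would be held firmly. The forecaster expected the bicyclic product to lie above the amide in energy, and it expected the saddle point to look like the product for that reason. The forecaster pictured the hydrogen as somewhat past the midpoint of its journey, with both of its bonds stretched. It thought the amino group on C8 and the aziridine nitrogen might trim the cost of the climb. On the whole the forecaster expected a very demanding step.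

Now to the geometry. At the saddle point the calculation gives C8-C6 at 2.36 Å and O1-H6 at 1.03 Å and C6-H6 at 1.85 Å at the transition state. For reference, the amide starts with a C6-H6 distance of 1.09 Å at the reactant end of the path, and the alcohol ends with an O1-H6 distance of 0.97 Å at the product end of the path.

A word on definitions: bond orders are Wiberg bond orders in the IAO basis and charges are IAO charges. By that measure C6-H6 has covered 80% of the way to its product bond order at the transition state, and O1-H6 has covered 71% of the way to its product bond order. For the ring closure, C8-C6 has covered 23% of the way to its product bond order. As for the sequence, along the path C6-H6 changes before C8-C6. The calculation also finds that the path runs in one stage. The carbon that gives up the hydrogen carries -0.17 e on C6 at the reactant end of the path and then -0.44 e on C6 at the transition state.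

For the energies, what follows is electronic energy at B3LYP-D3(BJ)/def2-SVP in the gas phase wherever nothing else is named, with each barrier counted from the minimum at the reactant end of the path. The calculation gives a barrier of 80.9 kcal/mol in electronic energy above the minimum at the reactant end of the path at B3LYP-D3(BJ)/def2-SVP in the gas phase. Across the whole step it gives a reaction energy of 35.7 kcal/mol in electronic energy between the minima at the two ends of the path at B3LYP-D3(BJ)/def2-SVP in the gas phase.

The guesses can now be taken one at a time. On the height of the climb, the blind forecast of 68.0 kcal/mol for the barrier in electronic energy above the minimum at the reactant end of the path at B3LYP-D3(BJ)/def2-SVP in the gas phase came out 12.9 kcal/mol too low. On the new bond to oxygen, the blind forecast of 1.30 Å for O1-H6 at the transition state came out 0.27 Å too long. On the bond that the hydrogen leaves, the forecast of 1.42 Å for C6-H6 came out 0.43 Å too short. On the place of the saddle point along the path, the blind forecast that the transition state would be late does not hold: the transition state is central. With the geometries unchanged, a better level, ωB97M-V/def2-TZVP, gives this step a reaction energy of +28.7 kcal/mol.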